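Here is today's step, class, and I want you to read it slowly: `[Cl:6][C:9][Cl:5].CC(C)(c1ccc(Br)cc1)[C:7]#[CH:3]>>CC(C)(c1ccc(Br)cc1)[C:7]1=[CH:3][C@:9]1([Cl:6])[Cl:5]`. On seeing it the forecaster reasoned that the carbene carbon C9 would act as an electrophile, with its empty p orbital reaching toward the filled pi system of the triple bond. The step drawn here, read from left to right, is an addition of a singlet carbene to an alkyne (a cyclopropene forms). Partner A is `[Cl:6][C:9][Cl:5]`, which bears Cl5, Cl6 and C9, and partner B is `[CH:3]#[C:7]C(C)(C)c1ccc(Br)cc1`, which bears C3 and C7.

Now read the structures with me. In partner B, C3 is the terminal alkyne carbon and carries a hydrogen. C7 is the internal alkyne carbon, joined to a quaternary carbon with two methyl groups and a bromophenyl ring. In partner A, C9 carries its two chlorines, Cl5 and Cl6. Two new bonds must form, C9-C3 and C9-C7. The drawn product keeps a double bond between C3 and C7 inside the ring, and C9 ends as the saturated corner with both chlorines on it.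

So how should those two new bonds share the work? The forecaster expected a strongly unsymmetrical approach. It reasoned that C9 would lean toward C3, the open terminal carbon with only a hydrogen on it. The bond to C7 was thought to lag behind. The forecaster also argued that the partial positive charge arising in the alkyne would sit best on C7, next to its tertiary alkyl substituent. That should reinforce the asymmetry, with C9-C3 expected as the shorter forming bond and C9-C7 as the longer.

And how high should the climb be? The forecaster judged a triple bond a poorer partner than a double bond for such a carbene, because its pi electrons are held more tightly. It reasoned that the barrier should exceed that of additions to electron-rich alkenes. It also reasoned that the reactivity of the carbene and the donation from the alkyl group should keep the climb in check. What about the look of the transition state? The forecaster expected an early one, with the alkyne close to its starting shape and both chlorines near their starting positions.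

Now let us open the calculation. Look at the saddle point it locates, which carries a single imaginary frequency of 225i cm-1. What do you find at the terminal carbon? The optimised structure has C9-C3 at 2.61 Å at the transition state. The forecast of 2.25 Å for C9-C3 is 0.36 Å shorter than the calculated value. Turn now to the internal carbon, where the same structure has C9-C7 at 2.17 Å. The forecast of 2.55 Å for C9-C7 is 0.38 Å longer than the calculated value. Side by side, C9-C7 at the transition state, 2.17 Å, is shorter than C9-C3, 2.61 Å. Compare the finished ring, which has C9-C3 at 1.46 Å at the product end of the path and C9-C7 at 1.46 Å. And what does the motion across the saddle look like? Of the stretching of the two forming bonds in the imaginary mode, C9-C7 makes up 77%.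

Lengths are one yardstick, and here is the second: the bond orders are of Wiberg's kind, in the IAO basis and the charges are IAO charges, at B3LYP-D3(BJ)/def2-SVP. At the saddle point you read C9-C3 with a bond order of 0.25 at the transition state and C9-C7 with a bond order of 0.27. On average the two forming bonds stand at 25% of their change in bond order. The pair shows a synchronicity of 0.95 at the transition state. Look also at the bonds around them, starting from C3-C7 with a bond order of 2.58 at the transition state. The two bonds to chlorine show Cl6-C9 with a bond order of 1.21 and C9-Cl5 with a bond order of 1.19. As for the look of the transition state, the blind forecast that the transition state would be early holds: this is an early transition state. Along the path the bonds change in one stage.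

Turn now to energies: unless something else is named, an energy here is an electronic energy at ωB97M-V/def2-TZVP on geometries from B3LYP-D3(BJ)/def2-SVP in the gas phase, and a barrier is counted from the complex of the two partners. Where does the path end? The step as a whole shows a reaction energy in electronic energy between the minima at the two ends of the path at ωB97M-V/def2-TZVP//B3LYP-D3(BJ)/def2-SVP in the gas phase that comes to -63.0 kcal/mol. What does it cost to bend each partner into shape at the saddle point? The electronic distortion energy of partner A at B3LYP-D3(BJ)/def2-SVP in the gas phase, 0.4 kcal/mol, is smaller than that of partner B, 3.3 kcal/mol. Next comes an electronic interaction energy of -6.7 kcal/mol between the two distorted partners at the transition state at B3LYP-D3(BJ)/def2-SVP in the gas phase. How high is the climb, then? You get a barrier of 7.1 kcal/mol in electronic energy above the complex of the two partners at ωB97M-V/def2-TZVP//B3LYP-D3(BJ)/def2-SVP in the gas phase. The blind forecast of 7.0 kcal/mol for the barrier in electronic energy above the complex of the two partners at ωB97M-V/def2-TZVP//B3LYP-D3(BJ)/def2-SVP in the gas phase lies 0.1 kcal/mol under the calculated value and counts as a hit.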